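`CN1CCC(CCC[C@@H]2Cc3ccccc3[C:1]2=[O:6])CC1.[RuH2:5]<-1<-2(<-[P](CC[NH:3]1CC[P]2(C)C)(C)C)<-[C-]#[O+]`

You asked what becomes of the ketone, an indanone: C1 carries O6 in a five-membered ring fused to a benzene ring, and the ring carbon beside C1 holds a chain ending in a methylpiperidine ring. The drawing sets this molecule beside the ruthenium complex as a partner of its own, and here is the step: `CN1CCC(CCC[C@@H]2Cc3ccccc3[C:1]2=[O:6])CC1.[RuH2:5]<-1<-2(<-[P](CC[NH:3]1CC[P]2(C)C)(C)C)<-[C-]#[O+]>>CN1CCC(CCC[C@@H]2Cc3ccccc3[C@@H:1]2[O-:6])CC1.[RuH+:5]<-1<-2(<-[NH:3](CC[P]1(C)C)CC[P]2(C)C)<-[C-]#[O+]`

What happens here is a hydride transfer from ruthenium to a carbonyl carbon, which gives an ion pair. An arrow in the drawing is a bond whose two electrons come from the ligand. The neural network potential OrbMol v2 gave both geometries and energies. At the start Ru5 holds carbon monoxide and an amine pincer with two dimethylphosphino arms. N3 holds H3, and each phosphorus arm closes a five-membered ring through Ru5 and N3. Ru5 also holds H5 and a second, unnamed hydrogen, which stays on the metal in the drawing. As drawn, C1-H5 forms while Ru5-H5 breaks. H3 stays on N3, and C1 gains a defined configuration beside the ring carbon that already has one. The drawing gives O6 a negative charge and Ru5 a positive one.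

Are the two molecules apart before the step? The two drawn molecules form a single complex at the start. What can we say of the bond lengths there? No bond lengths are given for the start and the end, as too few were checked. How far has H5 travelled at the saddle point? At the saddle point C1-H5 stands at 1.58 Å, and at the transition state Ru5-H5 reads 1.74 Å. The angle Ru5-H5-C1 is 141° at the saddle point. Does the N3-H3 group take part? O6···H3 is 1.85 Å at the saddle, while at the transition state N3-H3 is 1.03 Å. The angle N3-H3-O6 measures 156° at the saddle. What of the remaining bonds? At the saddle point O6-C1 measures 1.25 Å, and Ru5-N3 measures 2.18 Å at the transition state. Does H5 let go of the metal after the step? At the end H5 still bridges to Ru5, a contact that is not drawn. And where does O6 go? The step ends at an ion pair, in which O6 is held by H3 on N3.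

Now the energies. OrbMol v2 aims to copy ωB97M-V/def2-TZVPD; a small network taught at this level on similar steps corrected its electronic energies. Electronic energies hold no zero-point energy, and a hydrogen moves in this step. Values are gas-phase electronic energy, measured from the starting form. The step passes through a saddle point 6.9 kcal/mol above the start. The barrier starts from a single conformer and arrangement of the partners, and a lower one may exist. The end lies 5.3 kcal/mol above the start. One barrier of the step, forward or back, lies near the method's error. Only this step of the cycle was computed.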